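`C[C-:7]=[N+:9]=[CH:6][N:4](O)[CH3:2]`

Let us take today's case bond by bond. One new bond has to be made, C2-C7, and one has to be given up: C2-N4 breaks. You can read that straight off the structures. The reactant is `C[C-:7]=[N+:9]=[CH:6][N:4](O)[CH3:2]` and the product is `C[C:7](=[N:9]/[CH:6]=[N:4]/O)[CH3:2]`.

Look at what C2 is. It is a methyl carbon, and in the reactant it hangs on N4, the nitrogen that also carries the hydroxyl group and is joined to C6. C7 sits at the other end of the chain: it bears the formal negative charge and one methyl group of its own, and it is linked through N9, which bears the formal positive charge, to C6. So the methyl group leaves nitrogen and arrives on carbon, and the chain from N4 through C6 and N9 to C7 stays in place between the two ends. In the product C7 carries two methyl groups, the formal charges are gone, and N4 keeps its hydroxyl group. As drawn, C6-N4 rises to a double bond and C6-N9 drops to a single bond.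

What is open, then? Where on the way does the transition state lie? How high is it? And how do the lengths of the two bonds at C2 stand at each end of the stretch in which they change?

We need two conventions to read the answers. On the bonding side, the charges are IAO charges and the bond orders are of Wiberg's kind, in the IAO basis. On the energy side, energies are given in electronic energy at B3LYP-D3(BJ)/def2-SVP in the gas phase, unless something else is named, and a barrier is counted from the minimum at the reactant end of the path.

Start at the reactant end and keep your eye on C2 and its two partners, N4 and C7. In the calculation, 2% into the stretch of the path in which the bonds change, the electronic energy at B3LYP-D3(BJ)/def2-SVP in the gas phase stands at 23.8 kcal/mol above the minimum at the reactant end of the path; C2-C7 is 2.64 Å long (bond order 0.05), C2-N4 is 1.58 Å long (0.93).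

Now the shape of the journey. Is there a pause on the way? Along the path the bonds change in one stage. For the bond to nitrogen, C2-N4 reaches half of its change at 36% of the stretch of the path in which the bonds change, and for the bond to carbon, C2-C7 reaches half of its change at 46% of that stretch.

Where is the top? On this path the transition state comes at 36% of that stretch. You can also ask how the saddle point is placed by another yardstick: judged by how far the bond changes have come, the transition state is central.

How high is the top? The computed path has a barrier in electronic energy above the minimum at the reactant end of the path at B3LYP-D3(BJ)/def2-SVP in the gas phase that comes to 46.6 kcal/mol. A single-point energy on the same geometries yields a barrier in electronic energy above the minimum at the reactant end of the path at ωB97M-V/def2-TZVP//B3LYP-D3(BJ)/def2-SVP in the gas phase that comes to 47.7 kcal/mol.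

Finally, go to the product end and look again at the same three atoms: where does C2 stand relative to C7 and to N4? There, 100% into the stretch of the path in which the bonds change, the electronic energy at B3LYP-D3(BJ)/def2-SVP in the gas phase stands at 10.4 kcal/mol below the minimum at the reactant end of the path; C2-C7 is 1.79 Å long (bond order 0.93), C2-N4 is 2.53 Å long (0.02).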